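The forecaster had before it the two drawn structures, the list of bonds that change, the chair shape of the six-membered ring of reacting atoms, and the name of the method and the medium. It had no energy, no distance and no bond order from the calculation. What follows sets its reasoning beside the computed values for this single case.

The reactant is `C#C[C@@H:2]([CH:5]=[CH2:7])[CH2:1][CH:3]=[CH2:9]` and the product is `C#C/[CH:2]=[CH:5]\[CH2:7][CH2:9][CH:3]=[CH2:1]`. Six carbon atoms carry the whole event: C7, C5, C2, C1, C3 and C9. In the reactant C2 bears an ethynyl group, a vinyl group made of C5 and C7, and the methylene carbon C1, which continues into the second vinyl unit of C3 and C9. C7-C9 forms between the two terminal alkene carbons. C2-C1 breaks in the middle of the chain. C5-C2 rises to a double bond, and C1-C3 rises to a double bond. C7-C5 drops to a single bond, and C3-C9 drops to a single bond. In the product the ethynyl group stands next to the new double bond at C2.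

The forecaster reasoned that the ethynyl group on C2 would be the only substituent of consequence. It reasoned that this group should stabilize allyl-radical character growing on its side of the ring as C2-C1 stretches. It also expected a thermodynamic pull from the conjugation that the product would gain. To the forecaster, both effects should open up the transition state relative to the unsubstituted parent diene. It expected C7-C9 to be the longer of the two partial bonds, since neither of its termini would carry a stabilizing group. On the energy, the forecaster argued that the electronic help should bring the barrier below that of the parent. It thought that a pseudo-axial placement of the ethynyl group would give back part of that lowering. The forecaster judged that making and breaking would each stand about midway, so that the transition state should lie centrally between the two minima.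

The geometry comes first. The calculation locates a chair-shaped saddle point with a single imaginary frequency of 476i cm-1. Before any stretching, the calculation gives C2-C1 measuring 1.56 Å at the reactant end of the path, and the new bond finishes with C7-C9 measuring 1.55 Å at the product end of the path. At the saddle point the calculation gives C7-C9 at 2.19 Å and C2-C1 at 2.14 Å at the transition state. On the motion across the saddle point, C7-C9 makes up 52% of the stretching of the two forming and breaking bonds in the imaginary mode.

How far has the bonding been rearranged there? For the quantities that answer this, the bond orders are of Wiberg's kind, in the IAO basis and the charges are IAO charges, at B3LYP-D3(BJ)/def2-SVP. The calculation gives a C7-C9 bond order of 0.40 at the transition state and a C2-C1 bond order of 0.42. Expressed as progress, C7-C9 has covered 41% of the way to its product bond order, and C2-C1 has covered 55% of the way to its product bond order. The four bonds of the two allyl units can be read in pairs: the calculation gives a C5-C2 bond order of 1.35 and a C1-C3 bond order of 1.43, and for the former double bonds a C7-C5 bond order of 1.51 and a C3-C9 bond order of 1.49. The calculation further yields a synchronicity of 0.84 at the transition state, and along the path the bonds change in one stage. The charges on the termini are also available: the calculation gives -0.11 e on C2 at the reactant end of the path and -0.14 e on C2 at the transition state.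

The energies need a convention: the level is B3LYP-D3(BJ)/def2-TZVP//B3LYP-D3(BJ)/def2-SVP in the gas phase and the energies are given in electronic energy, unless something else is named; a barrier is counted from the minimum at the reactant end of the path. The calculation gives a barrier of 28.3 kcal/mol in electronic energy above the minimum at the reactant end of the path at B3LYP-D3(BJ)/def2-TZVP//B3LYP-D3(BJ)/def2-SVP in the gas phase. For the step as a whole it gives a reaction energy of -5.8 kcal/mol in electronic energy between the minima at the two ends of the path at B3LYP-D3(BJ)/def2-TZVP//B3LYP-D3(BJ)/def2-SVP in the gas phase.

The four guesses can now be taken in turn. For the new bond, the blind forecast of 2.22 Å for C7-C9 at the transition state came out 0.03 Å too long, which counts as a hit. For the bond being cleaved, the forecast of 2.05 Å for C2-C1 came out 0.09 Å too short, which counts as a hit. On where the saddle point lies, the blind forecast that the transition state would be central holds: this is a central transition state. On the height of the climb, the blind forecast of 32.0 kcal/mol for the barrier in electronic energy above the minimum at the reactant end of the path at B3LYP-D3(BJ)/def2-TZVP//B3LYP-D3(BJ)/def2-SVP in the gas phase came out 3.7 kcal/mol too high. B3LYP-D3(BJ)/def2-TZVP puts this step's barrier too low: on the same geometries ωB97M-V/def2-TZVP gives 35.9 kcal/mol.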